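`COC(=O)CC[C:9](=[O:1])[CH2:2][SiH3:5]>>COC(=O)CC[C:9]([O:1][SiH3:5])=[CH2:2]`

`C1CCC(C[C:9](=[O:1])[CH2:2][SiH3:5])C1>>C1CCC(C[C:9]([O:1][SiH3:5])=[CH2:2])C1`

One class holds both reactions shown: taken from left to right as drawn, either one is a 1,3-shift of a silyl group from carbon to oxygen.

The single change between the two members is one group: the (methoxycarbonyl)methyl member carries a (methoxycarbonyl)methyl group where the cyclopentyl member carries a cyclopentyl group. Keep the two straight: the first is a methylene carbon bearing a methyl ester, and the second is a saturated ring of five carbons, attached through one ring carbon. On the left-hand side of each member stands a ketone with a silylmethyl arm: C2 lies between the carbonyl carbon C9 and the silicon Si5. On the right-hand side stands a silyl enol ether, with C2 as a terminal methylene and the silyl group on the oxygen O1. Bond by bond, Si5-O1 is the new bond on the right-hand side, and Si5-C2 is lost. C2-C9 rises to a double bond, and C9-O1 drops to a single bond. The changed group stands in the same place on each side, further off from the atoms whose bonds change: one unlabelled methylene carbon separates it from C9, and O1, C2 and Si5 are reached only through C9.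

A reaction energy is, for both members, the difference between the reactant and the product, each at its lowest located minimum, left-hand side subtracted from right-hand side; what is compared throughout is the reaction energy at B3LYP-D3(BJ)/def2-SVP in the gas phase; which member has the lower, that is the more negative, reaction energy is said only for differences above 1.0 kcal/mol; the structures of reactants and products were optimised once, at B3LYP-D3(BJ)/def2-SVP, and their harmonic frequencies come from that level too; in the zero-point-corrected energy each molecule's electronic energy is raised by the zero-point energy of its harmonic vibrations.

The (methoxycarbonyl)methyl member has a reaction energy of -3.9 kcal/mol in electronic energy, the cyclopentyl member one of -4.9 kcal/mol: too close to call, the difference being 1.0 kcal/mol.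

For the reaction energy in the zero-point-corrected energy the calculation returns -3.1 kcal/mol for the (methoxycarbonyl)methyl member and -4.4 kcal/mol for the cyclopentyl member: the cyclopentyl member is lower in reaction energy by 1.3 kcal/mol.

On paper, the cyclopentyl member's reaction forwards and the (methoxycarbonyl)methyl member's backwards add up to an exchange, whose energy is the cyclopentyl member's reaction energy less the (methoxycarbonyl)methyl member's.

The (methoxycarbonyl)methyl member's reaction energy shifts by +0.8 kcal/mol between electronic energy and the zero-point-corrected energy; the cyclopentyl member's shifts by +0.5 kcal/mol; the difference reads -1.0 kcal/mol in electronic energy and -1.3 kcal/mol in the zero-point-corrected energy and so changes by 0.3 kcal/mol.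

The count for this class covers 196 pairs built from 185 reactions: a reaction energy shifts by 0.2 kcal/mol in the median, a difference by 0.2 kcal/mol (sizes only); eight in ten differences change by 0.4 kcal/mol at most; of 145 pairs with a lower member in electronic energy, that member is still the lower in the zero-point-corrected energy in 143, the other one in none, and the call is too close in 2; the pairs counted for the class include this pair.

If a further pair from the class is to be judged, estimate the difference in the zero-point-corrected energy by the one in electronic energy; eight times out of ten the two lie within 0.4 kcal/mol; the lower member stays the lower in 143 of 145 pairs that can be ranked; in this class one reaction energy alone shifts no more than a difference changes: 0.2 kcal/mol against 0.2 kcal/mol in the median; the 0.4 kcal/mol reflects how the differences scatter, not how accurate the harmonic treatment is.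

Held against that rule, this pair's difference changes by 0.3 kcal/mol, within the rule's 0.4 kcal/mol; the call is too close in electronic energy; in the zero-point-corrected energy the lower reaction energy belongs to the cyclopentyl member.

How often such an estimate holds was counted on some computed cases of the class; for further cases it may hold less often.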